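Both paths start from the same two molecules, `C[C:5]#[N+:9][O-:4]` and `CC/[CH:6]=[CH:8]/[N+](=O)[O-]`. The nitrile oxide is a chain of three atoms, C5, N9 and O4, with a methyl group on C5, a formal positive charge on N9 and a formal negative charge on O4. The other molecule has a double bond between C6 and C8, with an ethyl group on C6 and a nitro group on C8. In both paths the ends of the chain, C5 and O4, add across that double bond, and a ring of five atoms closes. In both, C8-C6 drops to a single bond. C5-N9 is drawn as a triple bond in the nitrile oxide and as a double bond in the ring.

Where do the paths part? They part at one choice: which end of the chain meets which carbon of the double bond. On the nitro-bearing carbon at carbon path, C5-C8 forms and O4-C6 forms. This gives `CC[C@@H:6]1[O:4][N:9]=[C:5](C)[C@H:8]1[N+](=O)[O-]`, with the nitro group on the ring carbon next to C5 and the ethyl group on the ring carbon next to oxygen. On the nitro-bearing carbon at oxygen path, C5-C6 forms and O4-C8 forms. This gives `CC[C@@H:6]1[C:5](C)=[N:9][O:4][C@H:8]1[N+](=O)[O-]`, with the nitro group on the ring carbon next to oxygen and the ethyl group on the ring carbon next to C5. On each path the reacting atoms of the transition state form a ring of five atoms.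

Three questions are open. How long are the new bonds at each transition state, and how far has each come? How high does each transition state stand above the starting molecules? And what sets the two transition states apart?

To say how far a bond has come, a measure is needed: the bond orders are of Wiberg's kind, in the IAO basis, at B3LYP-D3(BJ)/def2-SVP.

What does the saddle point look like when C8 meets C5? The optimised structure has lengths of 2.24 Å for C5-C8 and 2.15 Å for O4-C6 at the transition state of the nitro-bearing carbon at carbon path. How far have these two bonds come? C5-C8 stands at 28% of its change in bond order, and O4-C6 stands at 31% of its change in bond order.

Now the opposite pairing, with C6 meeting C5. Here the optimised structure has lengths of 2.12 Å for C5-C6 and 2.32 Å for O4-C8 at the transition state of the nitro-bearing carbon at oxygen path. How far have these two bonds come? C5-C6 stands at 35% of its change in bond order, and O4-C8 stands at 21% of its change in bond order.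

How high do these two saddle points stand? An energy needs its convention: the level is ωB97M-V/def2-TZVP//B3LYP-D3(BJ)/def2-SVP in the gas phase and the energies are given in electronic energy, unless something else is named; a barrier is counted from the separated molecules. Both paths share the same zero, the two starting molecules apart from each other. From the nitro-bearing carbon at carbon path to the nitro-bearing carbon at oxygen path the barrier in electronic energy above the separated molecules at ωB97M-V/def2-TZVP//B3LYP-D3(BJ)/def2-SVP in the gas phase goes up by 3.4 kcal/mol, from 10.0 kcal/mol to 13.4 kcal/mol. The nitro-bearing carbon at carbon path is favoured over the nitro-bearing carbon at oxygen path, of the paths computed.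

What sets the two transition states apart? One question is where each saddle point stands between the starting molecules and the ring. The transition state is early in both paths. Another is the balance between the two new bonds. At the transition state of the nitro-bearing carbon at carbon path, O4-C6 and C5-C8 are about equally far along.

What do the two rings come to in energy? The reaction energy in electronic energy between the separate, relaxed molecules of the two sides at ωB97M-V/def2-TZVP//B3LYP-D3(BJ)/def2-SVP in the gas phase on the nitro-bearing carbon at oxygen path, -49.0 kcal/mol, is lower than that on the nitro-bearing carbon at carbon path, -47.7 kcal/mol.

One last look goes to the same two saddle points, at the level that supplied their geometries. The barrier in electronic energy above the separated molecules at B3LYP-D3(BJ)/def2-SVP in the gas phase on the nitro-bearing carbon at oxygen path, 8.9 kcal/mol, is higher than that on the nitro-bearing carbon at carbon path, 5.8 kcal/mol.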